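Faced with `C[Si](C)(C)[N:6]=[N+:4]=[N-:5].Brc1ccc([C:2]#[CH:9])cc1>>C[Si](C)(C)[n:6]1[n:4][n:5][cH:9][c:2]1-c1ccc(Br)cc1`, the forecaster thought that the silyl group on N6 and the aryl group on C2 would hold those two atoms at a greater distance than the other pair.

The step drawn here, read from left to right, is a 1,3-dipolar cycloaddition of an azide to an alkyne. Partner A is `C[Si](C)(C)[N:6]=[N+:4]=[N-:5]`, which bears N4, N5 and N6, and partner B is `[CH:9]#[C:2]c1ccc(Br)cc1`, which bears C2 and C9.

What can be read from the drawing? N6 carries the silyl group, C2 carries the bromophenyl ring and C9 carries its hydrogen. N6-C2 forms and N5-C9 forms, and N4 ends up between N6 and N5 in a ring of five atoms.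

Which new bond should be the shorter at the transition state? The forecaster expected N5-C9 to be the shorter one. It mistook N5 for the more nucleophilic end of the azide, which is in fact the substituted nitrogen N6, and reasoned that C9 with only its hydrogen would be the open terminus. The two substituents should make N6-C2 noticeably longer.

How high should the barrier be? The forecaster argued that an unactivated alkyne and a dipole that must bend would each add to the barrier. It judged that the two substituents side by side on the ring should raise it further.

And the look of the transition state? The forecaster pictured both new bonds as long and the triple bond as partly bent. It concluded that the saddle point would be central.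

Now to the calculation. The path has a single stage, and its saddle point has a single imaginary frequency of 474i cm-1. In that mode, N6-C2 makes up 35% of the stretching of the two forming bonds in the imaginary mode, and N5-C9 makes up 65% of the stretching of the two forming bonds in the imaginary mode.

Which distances does this structure hold? The optimised geometry has an N6-C2 distance of 2.22 Å at the transition state. The forecast of 2.35 Å for N6-C2 proved 0.13 Å too long, which counts as a hit. The second new bond comes in with an N5-C9 distance of 2.06 Å. The forecast of 2.18 Å for N5-C9 proved 0.12 Å too long, which counts as a hit. The path ends with an N6-C2 distance of 1.37 Å at the product end of the path and an N5-C9 distance of 1.36 Å.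

Which orbital pair lies closer across the two partners? The gap from the HOMO of partner A to the LUMO of partner B at B3LYP-D3(BJ)/def2-SVP, 5.7 eV, is smaller than the gap from the HOMO of partner B to the LUMO of partner A at B3LYP-D3(BJ)/def2-SVP, 6.5 eV.

What does it cost to reach the saddle point? Unless something else is named, barriers are counted from the separated molecules and given in electronic energy, in the gas phase, at ωB97M-V/def2-TZVP//B3LYP-D3(BJ)/def2-SVP. Each partner must be distorted into its transition-state shape, and the two distorted partners then interact. The 21.8 kcal/mol of electronic energy to distort partner A, the 9.3 kcal/mol of electronic energy to distort partner B and the electronic interaction energy of -16.4 kcal/mol between them add up to the barrier of 14.7 kcal/mol in electronic energy above the separated molecules at B3LYP-D3(BJ)/def2-SVP in the gas phase. The calculation arrives at a barrier of 20.7 kcal/mol in electronic energy above the separated molecules at ωB97M-V/def2-TZVP//B3LYP-D3(BJ)/def2-SVP in the gas phase. The blind forecast of 27.0 kcal/mol for the barrier in electronic energy above the separated molecules at ωB97M-V/def2-TZVP//B3LYP-D3(BJ)/def2-SVP in the gas phase proved 6.3 kcal/mol too high.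

Last comes the look of the saddle point. By bond order is meant the Wiberg bond order in the IAO basis, by charge the IAO charge, at B3LYP-D3(BJ)/def2-SVP. The two forming bonds stand at an N6-C2 bond order of 0.27 at the transition state and an N5-C9 bond order of 0.37. The azide has an N6-N4 bond order of 1.52 and an N4-N5 bond order of 2.06. The alkyne unit has a C2-C9 bond order of 2.47. N6-C2 stands at 21% of its change in bond order, and N5-C9 stands at 27% of its change in bond order. The two forming bonds have made 24% of their change in bond order on average. The blind forecast that the transition state would be central does not hold: the saddle point is early.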